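`[Au+:4]<-1(<-[C:5](#[C:3]1c1c([NH2:2])cc(cc1)C1CCC(=O)NN=1)C)<-[C:1]1N(c2c(cccc2C(C)C)C(C)C)C=CN1c1c(cccc1C(C)C)C(C)C`

Across this step the Au4-C1 bond stays in place, as do the methyl group on C5, the link from C3 to the benzene ring, and the cyclic acyl hydrazone on that ring. The step reads: `[Au+:4]<-1(<-[C:5](#[C:3]1c1c([NH2:2])cc(cc1)C1CCC(=O)NN=1)C)<-[C:1]1N(c2c(cccc2C(C)C)C(C)C)C=CN1c1c(cccc1C(C)C)C(C)C>>[Au:4]([C:3]1=[C:5]([NH2+:2]c2cc(C3CCC(=O)NN=3)ccc12)C)<-[C:1]1N(C=CN1c1c(C(C)C)cccc1C(C)C)c1c(C(C)C)cccc1C(C)C`. At the start Au4 holds a bis(diisopropylphenyl) imidazolylidene carbene. The same metal holds the C3-C5 alkyne side-on, and the amino nitrogen N2 sits on the ring carbon next to the one carrying C3. The step is the attack of an ortho heteroatom on an aryl alkyne bound to gold. As drawn, C5-N2 forms, and Au4-C5 breaks, closing a five-membered ring and giving an indole skeleton with gold on C3. Both geometries and energies rest on a neural network potential named OrbMol v2. The whole bears one positive charge, and no counterion was included.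

The forecaster saw the structures, the type of step, the method and a remark on the start, but no number. The forecaster took the carbene for a strong donor that pushed the metal toward a single sigma bond to C3, leaving the side-on hold unsymmetrical and partial positive charge on C5, while its aryl walls stood clear of the ring closure and mattered little. It judged N2 a weak nucleophile, an aniline nitrogen whose lone pair was drained by the ring and further by the electron-poor hydrazone, a group that also made C5 somewhat more electrophilic. The methyl on C5 was read as stabilising positive charge there at the price of slight hindrance. The endo closure forced N2 to bend across the ring and the alkyne to bend strongly, and this strain was taken to set a moderate barrier. The new carbon-nitrogen sigma bond, the firm vinyl-gold bond and the new ring pulled the product downhill, yet with no base present the charge stayed on an acidic ammonium nitrogen, poorly stabilised on its own, and the forecaster settled on a moderately exothermic step. From that it placed the saddle point somewhat early to central, with the metal slipped toward C3.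

The calculation follows the atoms of the new ring through the three points. C5-N2 is 2.30 Å at the saddle and 1.52 Å in the product form. The guess for C5-N2 in the transition state, 2.00 Å, proved 0.30 Å too short. In the reactant form Au4-C5 is 2.24 Å, at the saddle point 2.73 Å, in the product form 3.08 Å. The guess for Au4-C5 at the transition state, 2.70 Å, came out 0.03 Å too short. The metal stays on C3 throughout: Au4-C3 is 2.27 Å in the reactant form, 2.08 Å at the transition state and 2.04 Å in the product form. C3-C5 is 1.23 Å in the reactant form, 1.26 Å in the transition structure and 1.33 Å in the product form. At the transition state the angle Au4-C3-C5 comes to 107°; it is 73° in the reactant form and 131° in the product form. OrbMol v2 imitates ωB97M-V/def2-TZVPD; a small network taught at this level on similar steps corrected its electronic energies. On the carbene side, Au4-C1 passes from 2.02 Å through 2.03 Å in the transition structure to 2.04 Å, and the angle C1-Au4-C3 is 173° at the saddle and 174° in the product form. Gas-phase electronic energy is meant, measured from the starting form, save where noted. The step climbs to a saddle point 17.5 kcal/mol above the start in electronic energy. One starting conformer lies behind the barrier. The guess for the barrier in electronic energy, 15.0 kcal/mol, lay 2.5 kcal/mol too low. Counted from the start, the final form is 2.3 kcal/mol lower in electronic energy. On the end minus the start in electronic energy the forecaster named -9.0 kcal/mol, which is 6.7 kcal/mol too low. The final form then faces 19.8 kcal/mol in electronic energy for the reverse step. The electronic energies hold no zero-point energy. The same step carries a free energy barrier of 17.8 kcal/mol at 298 K and one atmosphere (low modes treated after Grimme). In free energy at 298 K, the end minus the start is 2.3 kcal/mol. The correction enters the electronic energy only, and the thermal terms are the potential's own.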